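Start with what sits at the reacting atoms in `Brc1ccc([C:3]([CH:6]=[C:10]=[O:2])=[O:8])cc1.C[C:9]#[CH:1]>>C[c:9]1[o:8][c:3](-c2ccc(Br)cc2)[cH:6][c:10](=[O:2])[cH:1]1`. The step drawn here, read from left to right, is a [4+2] cycloaddition of an alpha-oxoketene with an alkyne to a 4H-pyran-4-one. In the ketene, C10 carries O2 and is double-bonded to C6, a carbon with one hydrogen on it. C6 is joined to C3, a ketone carbon that carries O8 as its carbonyl oxygen and a phenyl ring with bromine in the para position. The alkyne is propyne: C9 bears the methyl group, C1 bears a hydrogen, and a triple bond runs between them. Reading along the ketene molecule gives a chain of four atoms, O8, C3, C6 and C10, and the two ends of that chain are the atoms that bond to the alkyne. Two bonds form in this step. O8-C9 forms between the ketone oxygen and the methyl-bearing alkyne carbon. C10-C1 forms between the ketene carbon and the alkyne carbon that bears the hydrogen. Inside the chain, O8-C3 drops to a single bond, C3-C6 rises to a double bond, and C6-C10 drops to a single bond. The triple bond C9-C1 drops to a double bond. No bond of the bromophenyl ring changes, and no atom leaves. New in the product is a six-membered ring of O8, C3, C6, C10, C1 and C9. Ring oxygen O8 stands between C9, with its methyl group, and C3, with its bromophenyl group, while C10 is now a ring ketone carbon carrying O2. The geometries come from B3LYP-D3(BJ)/def2-SVP; the barriers, electronic energies in the gas phase, count from the separated molecules. 20.3 kcal/mol at M06-2X/def2-TZVP, 19.6 kcal/mol at ωB97M-V/def2-TZVP: this step's barrier moves by -0.7 kcal/mol between the two. That move has a median of -0.8 kcal/mol in its class (47 steps computed alike) and runs from -1.6 kcal/mol to -0.2 kcal/mol in eight of ten: this step lies inside that span. In eight of ten or more of these steps the class's median, added to the barrier at M06-2X/def2-TZVP, gave the barrier at ωB97M-V/def2-TZVP to within 0.8 kcal/mol: on a next step of the class computed alike allow for that much. This step's own sum, 19.5 kcal/mol, misses its barrier at ωB97M-V/def2-TZVP by 0.1 kcal/mol: within the allowance.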